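`FC(F)(F)[C:6]1=[C:3](C(F)(F)F)[C@@:8]2(c3ccoc3)O[C@@H:9]1[CH:7]=[CH:1]2>>FC(F)(F)[C:6]#[C:3]C(F)(F)F.c1cc(-[c:8]2o[cH:9][cH:7][cH:1]2)co1`

`COC(=O)C[C@:8]12O[C@H:9]([CH:7]=[CH:1]1)[C:6](C(F)(F)F)=[C:3]2C(F)(F)F>>COC(=O)C[c:8]1o[cH:9][cH:7][cH:1]1.FC(F)(F)[C:6]#[C:3]C(F)(F)F`

The two reactions drawn here belong to one class: read from left to right, each is a retro-Diels-Alder loss of an alkyne from a 7-oxanorbornadiene to a furan.

The single change between the two structures is the group on C8: the 3-furyl member has a furan ring there, attached through a ring carbon, and the (methoxycarbonyl)methyl member has a methylene carbon bearing a methyl ester group. Everything else is drawn alike. Each reactant is a six-membered carbon ring spanned by one oxygen bridge. C8 and C9 are the two bridgeheads, each bonded to the oxygen, and C9 bears a hydrogen. C8 is also bonded to C3 and C1, and C9 to C6 and C7. C3 and C6 share a double bond and each bears a trifluoromethyl group; C1 and C7 share the other double bond and each bears a hydrogen.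

In both reactions C8-C3 breaks and C9-C6 breaks. C6-C3 rises to a triple bond, C8-C1 and C7-C9 each rise to a double bond, and C1-C7 drops to a single bond. The oxygen stays bonded to C8 and C9. The varied group therefore sits directly on a reacting atom, C8, which loses its bond to C3 and keeps its bond to the group.

The products are one alkyne, the same for both members, with a trifluoromethyl group on each of C6 and C3, and a furan built from C8, C1, C7, C9 and the oxygen. That furan keeps the varied group on C8, next to the oxygen. The 3-furyl member gives two linked furan rings, and the (methoxycarbonyl)methyl member gives a furan with the ester side chain.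

One set of geometries, from B3LYP-D3(BJ)/def2-SVP, serves both levels; the two barriers have one kind of zero: the reactant at its lowest located minimum; the numbers compared are electronic energies in the gas phase; at 1.0 kcal/mol or less a gap counts as too close to call. The 3-furyl member comes to a barrier of 28.4 kcal/mol at B3LYP-D3(BJ)/def2-SVP, the (methoxycarbonyl)methyl member to one of 32.5 kcal/mol; the gap is 4.1 kcal/mol, and the lower barrier is the 3-furyl member's. The barriers at B3LYP-D3(BJ)/def2-TZVP are 26.1 kcal/mol for the 3-furyl member and 29.7 kcal/mol for the (methoxycarbonyl)methyl member; the gap is 3.6 kcal/mol, and the lower barrier is the 3-furyl member's. Between B3LYP-D3(BJ)/def2-SVP and B3LYP-D3(BJ)/def2-TZVP the two barriers move by -2.3 kcal/mol (the 3-furyl member) and -2.8 kcal/mol (the (methoxycarbonyl)methyl member); taken as the (methoxycarbonyl)methyl member's barrier less the 3-furyl member's, the gap is +4.1 kcal/mol at B3LYP-D3(BJ)/def2-SVP and +3.6 kcal/mol at B3LYP-D3(BJ)/def2-TZVP, a move of 0.5 kcal/mol. For the 202 pairs counted in this class, which 157 reactions make up, barriers move by 1.6 kcal/mol in the median, gaps by 0.2 kcal/mol, each taken without its sign; in eight of ten pairs the gap moves by 0.4 kcal/mol at most; the order that is called at B3LYP-D3(BJ)/def2-SVP, in 95 pairs, stands at B3LYP-D3(BJ)/def2-TZVP in 87, is turned round in none and is too close to call in 8; the count holds this pair too. Turning to a further pair of the class, the gap at B3LYP-D3(BJ)/def2-SVP carries over to B3LYP-D3(BJ)/def2-TZVP as it is, within 0.4 kcal/mol in eight cases of ten; a barrier by itself moves by 1.6 kcal/mol in the median, at least twice as far as a gap (0.2 kcal/mol); these numbers are on the change of level alone, not on how true either level is. This pair's gap moves by 0.5 kcal/mol, beyond the 0.4 kcal/mol that eight of ten keep; the order of the two holds, with the 3-furyl member the lower at B3LYP-D3(BJ)/def2-SVP as at B3LYP-D3(BJ)/def2-TZVP.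

How often such an estimate holds was counted on some computed cases of the class; for further cases it may hold less often.

The barriers are better taken from ωB97M-V/def2-TZVP, which on the same geometries gives 35.7 kcal/mol for the 3-furyl member and 38.2 kcal/mol for the (methoxycarbonyl)methyl member.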